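`CC(=O)[CH:2]=[N+:7]=[N-:3].C[C:5](C)=[N:8]C(F)(F)F`

An acetyl group and one hydrogen sit on C2, two methyl groups on C5 and a trifluoromethyl group on N8, in the reaction `CC(=O)[CH:2]=[N+:7]=[N-:3].C[C:5](C)=[N:8]C(F)(F)F>>CC(=O)[C@@H:2]1[N:7]=[N:3][N:8](C(F)(F)F)[C:5]1(C)C`. As drawn, from left to right, this step is a 1,3-dipolar cycloaddition of a diazo compound to an imine. The diazo compound `CC(=O)[CH:2]=[N+:7]=[N-:3]` holds a chain of three atoms, C2, N7 and N3, joined by two double bonds as drawn. N7, the middle atom of the chain, carries a formal positive charge, and the terminal atom N3 carries a formal negative charge. The carbonyl carbon of the acetyl group is bonded directly to C2. The imine `C[C:5](C)=[N:8]C(F)(F)F` has its reacting double bond between C5 and N8. C5 bears no hydrogen: its two other substituents are the methyl groups. N8 has the trifluoromethyl group as its one substituent, attached through the carbon that bears the three fluorine atoms, and N8 carries no formal charge. Two bonds form between the molecules: C2-C5 joins the acetyl-bearing end of the diazo chain to the imine carbon, and N3-N8 joins the terminal nitrogen to the imine nitrogen. C2-N7 drops to a single bond, and C5-N8 drops to a single bond. N7-N3 is drawn as a double bond on both sides of the arrow. The product `CC(=O)[C@@H:2]1[N:7]=[N:3][N:8](C(F)(F)F)[C:5]1(C)C` holds a new ring of five atoms, C2, N7, N3, N8 and C5, with no formal charge on any atom. In this ring C2 bears the acetyl group and the hydrogen and is drawn with a defined configuration, C5 bears the two methyl groups, N8 bears the trifluoromethyl group, and N7 and N3 bear no substituent. Counted from the separated molecules: electronic energies, gas phase, geometries from B3LYP-D3(BJ)/def2-SVP throughout. This step's barrier reads 17.8 kcal/mol at B3LYP-D3(BJ)/def2-SVP and 20.1 kcal/mol at ωB97M-V/def2-TZVP, a move by +2.3 kcal/mol. The class's own record, 54 steps computed alike: a median move of +3.2 kcal/mol, eight of ten from +2.0 kcal/mol to +4.2 kcal/mol: this step lies inside that span. For a next step of this class computed alike: add the class's median to the barrier at B3LYP-D3(BJ)/def2-SVP and allow for 1.2 kcal/mol: in eight of ten or more of these steps the sum lay that near the barrier at ωB97M-V/def2-TZVP. On this step itself 17.8 kcal/mol with the median added gives 21.0 kcal/mol, 0.9 kcal/mol from the 20.1 kcal/mol at ωB97M-V/def2-TZVP: within that allowance; without the median added the miss is 2.3 kcal/mol; this step is one of the 54 steps counted.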